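Propene, `C[CH:1]=[CH2:3]`, carries a methyl group and one hydrogen on C1 of its double bond, and C3 is the methylene end of that bond, with two hydrogens. In the other molecule, `N[C:9](=O)[O:4]O`, the carbonyl carbon C9 bears an amino group and the hydroperoxy group, which is attached through O4. The step is drawn as `C[CH:1]=[CH2:3].N[C:9](=O)[O:4]O>>C[CH:1]([O:4]O)[CH2:3][C:9](N)=O`. In this step, as in every member of its class, a carbon-carbon bond forms, a carbon-oxygen bond forms, a carbon-oxygen bond breaks and a carbon-carbon double bond becomes a single bond; the members are steps that start from two molecules, all from a public data set and recomputed here. In the steps of one class the same bonds change and the same ones share an atom; the members have at most 10 non-hydrogen atoms. In this step the carbon-carbon bond that forms is C3-C9, which joins the methylene end of the alkene to the carbonyl carbon. The carbon-oxygen bond that forms is C1-O4, and it attaches the hydroperoxy group to the methyl-bearing carbon. The carbon-oxygen bond that breaks is C9-O4, the link between the carbonyl carbon and the hydroperoxy group. C1-C3 drops to a single bond. At the saddle point the reacting atoms C1, C3, C9 and O4 form a ring of four atoms. The product, `C[CH:1]([O:4]O)[CH2:3][C:9](N)=O`, is a hydroperoxide and a primary amide in one chain. C1 now bears the methyl group, one hydrogen, C3 and O4, while C3 is a methylene unit between C1 and C9. C9 now bears C3 in place of O4, beside its amino group and carbonyl oxygen. The two barriers told here count from the separated molecules; in this class two molecules meet at the saddle point; all at B3LYP-D3(BJ)/def2-SVP, geometries and harmonic frequencies too, as ideal gases at 298.15 K and 1 atm each. To the electronic barrier are added the changes in zero-point energy and thermal enthalpy and the entropy term, which is minus the temperature times the change in entropy. +13.3 kcal/mol: that is the correction of this step, whose barrier is 46.2 kcal/mol in electronic energy and 59.5 kcal/mol in free energy. Taken alone the entropy term amounts to +13.5 kcal/mol; joining two freely moving molecules into one unit at the saddle point trades translation and rotation for vibration. Counted over 170 of the class's steps, the correction has a median of +12.6 kcal/mol; the middle four fifths reach from +9.8 kcal/mol to +14.2 kcal/mol; the step told here lies inside that range. With 12.6 kcal/mol added, the electronic barrier met the barrier in free energy within 2.8 kcal/mol in at least four of five counted steps; the same serves for a further step of the class. On this step the rule predicts 58.8 kcal/mol, the calculation finds 59.5 kcal/mol, 0.7 kcal/mol away, inside the margin.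

How often such an estimate holds was counted on some computed cases of the class; for further cases it may hold less often.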